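The forecaster thought first of a shift of the methyl group from one ring carbon to its neighbour. The structures show as much. In `Nc1c[o:7][c:1]([CH3:6])[cH:3]1` the methyl carbon C6 is bonded to C1, the ring carbon next to the ring oxygen O7. In `NC1=C[O+:7]=[C-:1][C@@H:3]1[CH3:6]` it is bonded to C3, which now carries four substituents, and C1 is left with two neighbours, O7 and C3. The bond C6-C1 breaks and the bond C6-C3 forms. C6, C1 and C3 are the three reacting atoms, and they make up a ring of three atoms at the transition state.

The forecaster reasoned that the cost would be set by what the ring gives up and by what the product becomes. It reasoned that the delocalised furan ring would be interrupted once C3 is saturated, and that a divalent carbon at C1 would be a very high-energy centre. The forecaster judged that the amino group would help little, since it was thought to sit too distant from the migrating carbon. In the forecaster's view the lone pair on O7 could only partly compensate C1. The forecaster held that methyl should be a poor migrating group, since it would offer no extra orbital for bridging. The expected barrier was therefore very large. The forecaster inferred that so costly a product should place the transition state late, close in look to the product. The new bond to C3 was thus expected to be nearly made, and the old bond to C1 was expected to be largely gone and the longer of the two.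

The geometry comes before the energy. On the course of the migration, the path runs in one stage. The bond to be given up starts with C6-C1 at 1.49 Å at the reactant end of the path, and the bond to be made ends with C6-C3 at 1.53 Å at the product end of the path. At the saddle point the calculation gives C6-C3 at 1.88 Å and C6-C1 at 1.88 Å at the transition state, and this stationary point carries a single imaginary frequency of 617i cm-1. Within that mode, C6-C3 makes up 56% of the stretching of the two forming and breaking bonds in the imaginary mode.

How far each bond has changed is a question for the bond orders; charges are IAO charges and bond orders are Wiberg bond orders in the IAO basis, at B3LYP-D3(BJ)/def2-SVP. The calculation gives a C6-C3 bond order of 0.52 at the transition state and a C6-C1 bond order of 0.50. Expressed as progress, on average the two forming and breaking bonds stand at 53% of their change in bond order. The calculation also assigns a synchronicity of 0.99 at the transition state. The two ring bonds at C1 are described by a C1-C3 bond order of 1.24 at the transition state and a C1-O7 bond order of 1.12. The charge on C1 is of interest as well: the calculation gives 0.19 e on C1 at the reactant end of the path and then -0.10 e on C1 at the transition state.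

The energies need a convention: what follows is electronic energy at ωB97M-V/def2-TZVP on geometries from B3LYP-D3(BJ)/def2-SVP in the gas phase wherever nothing else is named, with each barrier counted from the minimum at the reactant end of the path. For the climb to the bridged structure the calculation gives an 83.2 kcal/mol barrier in electronic energy above the minimum at the reactant end of the path at ωB97M-V/def2-TZVP//B3LYP-D3(BJ)/def2-SVP in the gas phase. The dependence on the functional can be stated for the same structure: on this one geometry the barrier in electronic energy above the minimum at the reactant end of the path in the gas phase comes to 88.1 kcal/mol at B3LYP-D3(BJ)/def2-SVP, 84.0 kcal/mol at M06-2X/def2-TZVP and 83.2 kcal/mol at ωB97M-V/def2-TZVP. For the whole step the calculation gives a reaction energy of 57.6 kcal/mol in electronic energy between the minima at the two ends of the path at ωB97M-V/def2-TZVP//B3LYP-D3(BJ)/def2-SVP in the gas phase.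

The guesses can now be taken one at a time. On the height of the climb, the blind forecast of 72.0 kcal/mol for the barrier in electronic energy above the minimum at the reactant end of the path at ωB97M-V/def2-TZVP//B3LYP-D3(BJ)/def2-SVP in the gas phase came out 11.2 kcal/mol too low. On the place of the saddle point along the path, the blind forecast that the transition state would be late does not hold: this is a central transition state. On the bond being made, the blind forecast of 1.80 Å for C6-C3 at the transition state came out 0.08 Å too short, which counts as a hit. On the bond being given up, the forecast of 2.05 Å for C6-C1 came out 0.17 Å too long.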